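Take the bonds you have to make and break, and read them off this drawing: `C[C:6](C)=[S+:2][O-:7].CC(C)(C)C[C:9]#[CH:5]>>CC(C)(C)C[C:9]1=[CH:5][O:7][S:2][C:6]1(C)C`. C6-C9 and O7-C5 form, and they close a ring of five atoms: C6, S2, O7, C5 and C9. C6-S2 drops to a single bond. C9-C5, drawn triple on the left, is drawn double in the ring. S2-O7 is drawn single on both sides, and no bond is drawn as broken.

Now the one change. The partner with the triple bond is `[CH:5]#[C:9]CC(C)(C)C` in the tert-butyl member and `[CH:5]#[C:9]CC(F)(F)F` in the trifluoromethyl member, and everything else stays identical. Where does the varied group sit? On no reacting atom, but on a neighbour of one. C9 carries a methylene, and the methylene carries the group. That puts the group two bonds from C9 and three from C5.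

So you have two open questions. Does the barrier move? And does a group on the C9 side touch C6-C9 in a way that spares O7-C5?

A word on the energies: unless something else is named, barriers are counted from the separated molecules and given in electronic energy, in the gas phase, at ωB97M-V/def2-TZVP//B3LYP-D3(BJ)/def2-SVP. What happens to the barrier, then? In the calculation, going from the trifluoromethyl member to the tert-butyl member raises the barrier in electronic energy above the separated molecules at ωB97M-V/def2-TZVP//B3LYP-D3(BJ)/def2-SVP in the gas phase by 1.2 kcal/mol, from 24.6 kcal/mol to 25.8 kcal/mol.

Now look inside each transition state, and keep in mind that the bond orders are of Wiberg's kind, in the IAO basis, at B3LYP-D3(BJ)/def2-SVP. Start with C6-C9, at the carbon nearest the group, then take O7-C5: how long is each, and how far has each come? The two members are about the same in the C6-C9 distance, the O7-C5 distance, the mean share of their change in bond order that the two forming bonds have made and the synchronicity, all at the transition state.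

Which of the two new bonds has come further within each member? At the transition state of the trifluoromethyl member, O7-C5 and C6-C9 are about equally far along, and at the transition state of the tert-butyl member, C6-C9 and O7-C5 are about equally far along.

Where on the path does the saddle point stand? The transition state is early in both members.

And where does the step end, once the ring is closed? In the computed energies, the reaction energy in electronic energy between the separate, relaxed molecules of the two sides at ωB97M-V/def2-TZVP//B3LYP-D3(BJ)/def2-SVP in the gas phase for the tert-butyl member, -43.4 kcal/mol, is higher than that for the trifluoromethyl member, -47.6 kcal/mol.

What do the barriers look like at the level of the geometries? The calculation says that the barrier in electronic energy above the separated molecules at B3LYP-D3(BJ)/def2-SVP in the gas phase for the trifluoromethyl member, 14.7 kcal/mol, is lower than that for the tert-butyl member, 15.9 kcal/mol.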